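Notes to self on the ring opening of `CC1N[C:8](C)(C)[C:2]1=O` by one water molecule, `[OH2:5]`, giving `CC(N[CH:8](C)C)[C:2](=O)[OH:5]`.

What the drawings show. The reactant is a four-membered ring made of the carbonyl carbon C2, the carbon C8, the ring nitrogen and a carbon that bears one methyl group. C8 carries two methyl groups and is bonded to the nitrogen on one side and to C2 on the other. C2 has its carbonyl oxygen and sits between C8 and the methyl-bearing carbon. Water brings O5 and H5. In the product C2 is the carbon of a carboxylic acid group and C8 is a saturated carbon with two methyl groups, the nitrogen and the former H5.

Bookkeeping: C2-O5 forms and C8-H5 forms. C8-C2 breaks and O5-H5 breaks. The reacting atoms C2, O5, H5 and C8 make a ring of four atoms at the transition state, and one water has to supply both the oxygen and the hydrogen.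

What would one expect from the structures alone? The forecaster reasoned that a lone water adding to a ketone should be costly, since the hydrogen would have to pass through a tight arrangement. It thought carbon should be a poor place to put that hydrogen until the ring bond had largely given way. The forecaster argued that negative character on C8 would be destabilised by its two methyl groups and the nitrogen lone pair, so that the hydrogen transfer could not run in front. Opening the small ring was expected to take off part of the cost, and the barrier was still expected to be high. The forecaster pictured O5 coming onto C2 with the ring bond stretching, and it expected H5 to move only afterwards. The forecaster concluded that the ring bond would change before the new bond from C8 to H5, that the path would show two stages, and that the transition state would be central.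

Now the path itself. Conventions: barriers are counted from the complex of the two partners; unless something else is named they are given in electronic energy, in the gas phase, at B3LYP-D3(BJ)/def2-SVP. Also, the bond orders are of Wiberg's kind, in the IAO basis.

Starting near the reactant end, the things to check are the water's own bond and the ring bond: at 24% of the stretch of the path in which the bonds change the electronic energy at B3LYP-D3(BJ)/def2-SVP in the gas phase is 31.0 kcal/mol above the complex of the two partners, with C8-H5 at 2.17 Å (bond order 0.01), C2-O5 at 2.03 Å (0.19), O5-H5 at 0.97 Å (0.84), C8-C2 at 1.82 Å (0.75).

Where is the top? The transition state comes at 58% of the stretch of the path in which the bonds change. Its height comes out as a barrier of 55.5 kcal/mol in electronic energy above the complex of the two partners at B3LYP-D3(BJ)/def2-SVP in the gas phase. The second level, on the same geometry, has a barrier of 61.4 kcal/mol in electronic energy above the complex of the two partners at ωB97M-V/def2-TZVP//B3LYP-D3(BJ)/def2-SVP in the gas phase. On that height, the blind forecast of 48.0 kcal/mol for the barrier in electronic energy above the complex of the two partners at B3LYP-D3(BJ)/def2-SVP in the gas phase came out 7.5 kcal/mol too low. As for the position of the saddle point, the blind forecast that the transition state would be central holds: judged by how far the bond changes have come, the transition state is central.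

How do the two bonds to H5 behave? In the calculation, along the path O5-H5 and C8-H5 change together. The sequence question: the blind forecast that C8-C2 would change before C8-H5 along the path has the numbers leaning in its favour: near the reactant end they put C8-C2 ahead, though the lead is not large enough on every measure for a firm call. The forecast that the path would run in two stages does not hold: the path has a single stage.

Last, the product end, where the acid carbon and the opened ring are what to look at: at 97% of the stretch of the path in which the bonds change the electronic energy at B3LYP-D3(BJ)/def2-SVP in the gas phase is 0.3 kcal/mol below the complex of the two partners, with C8-H5 at 1.07 Å (bond order 0.85), C2-O5 at 1.46 Å (0.96), O5-H5 at 1.83 Å (0.01), C8-C2 at 2.37 Å (0.02).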